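Look at the step as drawn, and ask which groups sit on or next to the reacting atoms: `C=CC[N+:7](=[CH2:1])[O-:6].CC(=O)N[CH:8]=[CH2:5]>>C=CC[N:7]1[CH2:1][C@H:8](NC(C)=O)[CH2:5][O:6]1`. As drawn, from left to right, this step is a 1,3-dipolar cycloaddition of a nitrone to an alkene. What do you see on the left? The nitrone, `C=CC[N+:7](=[CH2:1])[O-:6]`, has its nitrogen N7 carrying a formal positive charge and an allyl group. N7 is joined by a double bond to the methylene carbon C1 and by a single bond to O6, which carries a formal negative charge. Its partner, `[CH2:5]=[CH:8]NC(C)=O`, has a carbon-carbon double bond between C8 and C5. C8 bears one hydrogen and the acetamido group, attached through the amide nitrogen, and C5 is a methylene end. And on the right? The product, `C=CC[N:7]1[CH2:1][C@H:8](NC(C)=O)[CH2:5][O:6]1`, carries no formal charge, and its ring has five atoms, in the order N7, C1, C8, C5, O6. Which bonds are new there? C1-C8 forms, and O6-C5 forms. Which are gone? No bond breaks outright: C1-N7 drops to a single bond, and C8-C5 drops to a single bond. In the product, C8 is a stereocentre, drawn with one defined configuration. Electronic energies in the gas phase are used throughout; a reaction energy is the difference between the separate, relaxed molecules of the two sides; the geometries come from B3LYP-D3(BJ)/def2-SVP and stay the same at both levels. For this step the calculation gives a reaction energy of -26.5 kcal/mol at B3LYP-D3(BJ)/def2-SVP and of -20.4 kcal/mol at B3LYP-D3(BJ)/def2-TZVP: the reaction energy shifts by +6.1 kcal/mol. Among the 482 steps counted for this class, the same change of level shifts the reaction energy by +7.3 kcal/mol in the median, by +6.2 kcal/mol to +8.4 kcal/mol in eight of ten; this step, one of those counted, lies under that span. With a further step of this class in hand, the reaction energy at B3LYP-D3(BJ)/def2-TZVP is estimated as the one at B3LYP-D3(BJ)/def2-SVP plus 7.3 kcal/mol, allowing 1.1 kcal/mol (how far the span above reaches from its median); what the margin covers is the shift's spread among the counted steps, not the error of either level. For this step the rule yields -26.5 kcal/mol plus 7.3 kcal/mol, that is -19.2 kcal/mol; at B3LYP-D3(BJ)/def2-TZVP the calculation gives -20.4 kcal/mol; 1.2 kcal/mol apart, outside the margin. For steps of this kind the more reliable ωB97M-V/def2-TZVP puts the reaction energy about 12 kcal/mol lower than B3LYP-D3(BJ)/def2-TZVP does, which would make it about -32 kcal/mol for this step.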